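In `C=[C:5]([NH:1][C:8]#N)[N:4](C)N` the carbon C5 carries three things: a terminal methylene group through a double bond, the nitrogen N1 and the nitrogen N4. N1 bears one hydrogen and the cyano carbon C8. N4 bears a methyl group and an amino group. The products are `C[N:4](N)[C:8]#N` and `C=[C:5]=[NH:1]`, and a comparison of the two sides tells which bonds must change. The cyano group ends up on N4, so N4-C8 forms and N1-C8 breaks. The fragment that keeps C5 contains N1 but not N4, so N4-C5 breaks, while N1-C5 rises to a double bond and leaves C5 with two cumulated double bonds. The methylene group, the methyl group, the amino group and the triple bond of the cyano group appear unchanged on both sides. The four reacting atoms N1, C5, N4 and C8 are linked in a cycle by the four changing bonds, and at the saddle point the reacting atoms form a ring of four atoms.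

Two questions are open. How high is the barrier for moving a cyano group across this ring while the molecule splits into two fragments? How does the number differ when the same stationary points are evaluated at another level? As to conventions, what follows is electronic energy at B3LYP-D3(BJ)/def2-SVP in the gas phase wherever nothing else is named, with each barrier counted from the minimum at the reactant end of the path. For the geometry's own level the calculation finds a 61.8 kcal/mol barrier in electronic energy above the minimum at the reactant end of the path at B3LYP-D3(BJ)/def2-SVP in the gas phase. The two fragments are reached with an 18.7 kcal/mol reaction energy in electronic energy between the minima at the two ends of the path at B3LYP-D3(BJ)/def2-SVP in the gas phase.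

The other two levels are single points on the optimised structures. The first of them yields a 59.3 kcal/mol barrier in electronic energy above the minimum at the reactant end of the path at M06-2X/def2-TZVP//B3LYP-D3(BJ)/def2-SVP in the gas phase, and the accompanying value for the whole step is a 19.5 kcal/mol reaction energy in electronic energy between the minima at the two ends of the path at M06-2X/def2-TZVP//B3LYP-D3(BJ)/def2-SVP in the gas phase. Against the geometry's own level, in electronic energy in the gas phase, the change from B3LYP-D3(BJ)/def2-SVP to M06-2X/def2-TZVP//B3LYP-D3(BJ)/def2-SVP lowers the barrier, counted from the minimum at the reactant end of the path, by 2.5 kcal/mol. The second single-point level returns a 58.3 kcal/mol barrier in electronic energy above the minimum at the reactant end of the path at ωB97M-V/def2-TZVP//B3LYP-D3(BJ)/def2-SVP in the gas phase, beside an 18.5 kcal/mol reaction energy in electronic energy between the minima at the two ends of the path at ωB97M-V/def2-TZVP//B3LYP-D3(BJ)/def2-SVP in the gas phase. Here, in electronic energy in the gas phase, the change from B3LYP-D3(BJ)/def2-SVP to ωB97M-V/def2-TZVP//B3LYP-D3(BJ)/def2-SVP lowers the barrier, counted from the minimum at the reactant end of the path, by 3.5 kcal/mol.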